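`COC(OC)[S@@:4](=O)[O:9][CH2:7][C:5](C)=[CH2:8]`

C8-S4 has to be made and C7-O9 has to be broken in `COC(OC)[S@@:4](=O)[O:9][CH2:7][C:5](C)=[CH2:8]>>COC(OC)[S:4](=O)([CH2:8][C:5](C)=[CH2:7])=[O:9]`. As drawn, from left to right, this step is a [2,3] rearrangement of an allyl sulfinate to an allyl sulfone. The reactant `[CH2:8]=[C:5](C)[CH2:7][O:9][S@:4](=O)C(OC)OC` has S4 as its sulfur centre: S4 bears a doubly bonded oxygen, the dimethoxymethyl group and O9, and it is drawn with a defined configuration. O9 links S4 to the methylene carbon C7. C7 is bonded to C5, which carries a methyl group and a double bond to the terminal methylene carbon C8. The reacting chain thus runs S4, O9, C7, C5, C8, with S4 and C8 as its two ends. In the product `[CH2:7]=[C:5](C)[CH2:8][S:4](=O)(=[O:9])C(OC)OC`, C8-S4 is the new bond and C7-O9 is lost; O9-S4 rises to a double bond, C5-C7 rises to a double bond and C8-C5 drops to a single bond. S4 now bears two doubly bonded oxygens, the dimethoxymethyl group and C8, and it is drawn with no configuration. C7 is now the terminal methylene carbon of the alkene. Geometries from B3LYP-D3(BJ)/def2-SVP; on them electronic energies in the gas phase, barriers from the reactant at its lowest located minimum. At B3LYP-D3(BJ)/def2-SVP this step's barrier is 31.8 kcal/mol, at ωB97M-V/def2-TZVP 34.9 kcal/mol: a move by +3.1 kcal/mol. The class's own record, 98 steps computed alike: a median move of +0.7 kcal/mol, eight of ten from -0.7 kcal/mol to +1.6 kcal/mol: this step lies over the upper end of that span. Here the allowance outweighs the class's median move, +0.7 kcal/mol; on a next step computed alike the B3LYP-D3(BJ)/def2-SVP barrier and the class's median together estimate the barrier that ωB97M-V/def2-TZVP would give, allowance 1.4 kcal/mol: it held in eight of ten or more of these steps. Taken as it is, this step's barrier at B3LYP-D3(BJ)/def2-SVP misses the one at ωB97M-V/def2-TZVP by 3.1 kcal/mol; once the median is added the distance is 2.4 kcal/mol (the sum: 32.5 kcal/mol): outside the allowance. This step is not among the 98 steps counted.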